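Take this reaction, `[CH:5]#[N+:2][CH2-:8].Cc1ccc([C:9]#[C:6]C)cc1>>Cc1ccc([C:9]2=[C:6](C)[CH2:8][N:2]=[CH:5]2)cc1`, and find the bonds that have to be made: C5-C9 forms and C8-C6 forms. No bond breaks in the drawing. You can also see that C9-C6 is drawn triple in the one partner and double in the product, and that N2-C5 likewise goes from triple to double. The other partner, `[CH:5]#[N+:2][CH2-:8]`, is the same in all eight members: three heavy atoms in a row, with a formal plus charge on N2 and a formal minus charge on C8. Its two ends are the ones that react, C5 going to C9 and C8 going to C6. What do you get? The product, `C[C:6]1=[C:9](c2ccc(C)cc2)[CH:5]=[N:2][CH2:8]1`, carries a five-membered ring. Walk round that ring and you pass C9, C6, C8, N2 and C5.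

What differs from member to member? Look at the partner with the triple bond. C6 carries a methyl group throughout, and the group that varies stands on C9, right at the atom that receives the new bond from C5. You can sort the eight members by the atom attached to C9.

In one group, that atom belongs to a six-membered ring. You have already met the 4-methylphenyl member. Beside it stand the 3-pyridyl member, `CC#Cc1cccnc1`, the 4-cyanophenyl member, `CC#Cc1ccc(C#N)cc1`, the 4-(methoxycarbonyl)phenyl member, `CC#Cc1ccc(C(=O)OC)cc1`, and the 4-acetylphenyl member, `CC#Cc1ccc(C(C)=O)cc1`. In four of these five, the ring's substituent stands opposite the point of attachment. The 3-pyridyl member has a nitrogen in the ring instead, one atom removed from the ring carbon that holds the triple bond.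

In the other group, C9 is attached to a carbon that belongs to no six-membered ring. That carbon bears two oxygens in the 1,3-dioxolan-2-yl member, `CC#CC1OCCO1`, and in the dimethoxymethyl member, `CC#CC(OC)OC`, and three methyl groups in the tert-butyl member, `CC#CC(C)(C)C`.

Two questions are open for you now. How high is the barrier in each member, and which other quantity changes along with it?

Let us bring in the energies. What follows is electronic energy at ωB97M-V/def2-TZVP on geometries from B3LYP-D3(BJ)/def2-SVP in the gas phase wherever nothing else is named, with each barrier counted from the complex of the two partners. Start with the member from the opening drawing: the calculation gives a barrier for the 4-methylphenyl member of 16.8 kcal/mol in electronic energy above the complex of the two partners at ωB97M-V/def2-TZVP//B3LYP-D3(BJ)/def2-SVP in the gas phase. Now turn to the two members with oxygens on the carbon attached to C9: the lowest barriers in electronic energy above the complex of the two partners at ωB97M-V/def2-TZVP//B3LYP-D3(BJ)/def2-SVP in the gas phase in the series are about the same: 12.5 kcal/mol for the 1,3-dioxolan-2-yl member and 12.9 kcal/mol for the dimethoxymethyl member. Set the tert-butyl member beside the 3-pyridyl member, and the barrier in electronic energy above the complex of the two partners at ωB97M-V/def2-TZVP//B3LYP-D3(BJ)/def2-SVP in the gas phase for the tert-butyl member, 15.2 kcal/mol, and that for the 3-pyridyl member, 16.0 kcal/mol, are about the same. Two of the substituted rings stand side by side as well: the barrier in electronic energy above the complex of the two partners at ωB97M-V/def2-TZVP//B3LYP-D3(BJ)/def2-SVP in the gas phase for the 4-cyanophenyl member, 14.8 kcal/mol, and that for the 4-(methoxycarbonyl)phenyl member, 15.2 kcal/mol, are about the same. Next comes a barrier for the 4-acetylphenyl member of 16.6 kcal/mol in electronic energy above the complex of the two partners at ωB97M-V/def2-TZVP//B3LYP-D3(BJ)/def2-SVP in the gas phase. Over all eight you are looking at a range of 4.3 kcal/mol between the lowest and the highest value of the barrier in electronic energy above the complex of the two partners at ωB97M-V/def2-TZVP//B3LYP-D3(BJ)/def2-SVP in the gas phase in the series.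

Now go to the transition state and measure the two forming bonds. How long is C5-C9 in each member? In rising order of the length of C5-C9 at the transition state: the 1,3-dioxolan-2-yl member, 2.38 Å, and the dimethoxymethyl member, 2.40 Å, about the same; the 3-pyridyl member, 2.50 Å, and the 4-methylphenyl member, 2.50 Å, and the tert-butyl member, 2.51 Å, and the 4-(methoxycarbonyl)phenyl member, 2.52 Å, and the 4-acetylphenyl member, 2.52 Å, and the 4-cyanophenyl member, 2.52 Å, about the same. Does that distance go with the barrier? Among the eight members, in every pair that differs in both, the lower barrier in electronic energy above the complex of the two partners at ωB97M-V/def2-TZVP//B3LYP-D3(BJ)/def2-SVP in the gas phase goes with the shorter C5-C9 distance at the transition state; in seven further pairs the barrier differs though that distance does not.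

Now take the other new bond, C8-C6, in each member. The optimised structures contain a C8-C6 distance of 2.39 Å at the transition state of the 4-methylphenyl member, a C8-C6 distance of 2.54 Å at the transition state of the 1,3-dioxolan-2-yl member and a C8-C6 distance of 2.54 Å at the transition state of the dimethoxymethyl member. Then you meet a C8-C6 distance of 2.42 Å at the transition state of the tert-butyl member, a C8-C6 distance of 2.38 Å at the transition state of the 3-pyridyl member and a C8-C6 distance of 2.36 Å at the transition state of the 4-cyanophenyl member. The remaining two have a C8-C6 distance of 2.37 Å at the transition state of the 4-(methoxycarbonyl)phenyl member and a C8-C6 distance of 2.37 Å at the transition state of the 4-acetylphenyl member. And does the C8-C6 distance go with the barrier? Among the eight members, in every pair that differs in both, the lower barrier in electronic energy above the complex of the two partners at ωB97M-V/def2-TZVP//B3LYP-D3(BJ)/def2-SVP in the gas phase goes with the longer C8-C6 distance at the transition state; in six further pairs the barrier differs though that distance does not.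

For what comes next, by bond order is meant the Wiberg bond order in the IAO basis, at B3LYP-D3(BJ)/def2-SVP. Where on the path does the saddle point stand? The transition state is early in all eight members. How far has each new bond come? Begin with the member whose oxygens are tied into a ring: C5-C9 has made 19% of its change in bond order at the transition state of the 1,3-dioxolan-2-yl member, and C8-C6 has made 19% of its change in bond order. Compare the two bonds there, and at the transition state of the 1,3-dioxolan-2-yl member, C5-C9 and C8-C6 are about equally far along. Ask the same of the member with two methoxy groups, and C8-C6 and C5-C9 are about equally far along at the transition state of the dimethoxymethyl member. Then ask it of the member with three methyl groups: at the transition state of the tert-butyl member, C8-C6 and C5-C9 are about equally far along. Finally, take a member with a six-membered ring on C9: C5-C9 has made 16% of its change in bond order at the transition state of the 4-acetylphenyl member, and C8-C6 has made 24% of its change in bond order.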